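Exam question: the step `Fc1ccc(/[N:9]=[CH:7]/[O:3][c:8]2ccccc2)cc1>>Fc1ccc([N:9]([CH:7]=[O:3])[c:8]2ccccc2)cc1` has to make C8-N9 and break C8-O3; what does this change in the structures, and what barrier does the calculation give for it?

As drawn, from left to right, this step is a Chapman rearrangement.

The answer starts at C8, the ring carbon of the phenyl group. In the reactant, `Fc1ccc(/[N:9]=[CH:7]/[O:3][c:8]2ccccc2)cc1`, C8 is bonded to O3 and has no bond to N9: the two atoms are linked only through the chain C8, O3, C7, N9. The reactant is an imidate of phenol. C7 is double-bonded to N9, single-bonded to O3, and bears one hydrogen as its only other substituent, with no alkyl or aryl group at that carbon. O3 joins C7 to the phenyl ring, and that six-membered ring has no substituent beyond O3 at C8. N9 bears a second six-membered ring, a fluorophenyl group with the fluorine para to N9, and this ring has no bond on the list of changes. Neither structure carries a formal charge.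

C8-N9 forms and C8-O3 breaks in the same step, which moves the phenyl group from O3 to N9. The two atoms between them are rebonded as well: C7-N9 drops to a single bond, and O3-C7 rises to a double bond.

The product, `[O:3]=[CH:7][N:9]([c:8]1ccccc1)c1ccc(F)cc1`, is a formamide. New in it are the bond from N9 to C8 and the carbonyl group at C7: N9 now bears two aryl groups and the formyl carbon, and O3 is bonded to C7 alone.

Counted from the reactant at its lowest located minimum: electronic energies, gas phase, geometries from B3LYP-D3(BJ)/def2-SVP throughout.

This step's barrier is 44.8 kcal/mol at B3LYP-D3(BJ)/def2-SVP and 43.0 kcal/mol at B3LYP-D3(BJ)/def2-TZVP: it moves by -1.8 kcal/mol.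

In its class, 102 steps computed alike, the same change comes to -0.5 kcal/mol in the median and to between -1.8 kcal/mol and +0.1 kcal/mol in eight of ten: this step lies at the lower edge of that span.

A small median move, -0.5 kcal/mol: on a next step of this class computed alike allow for 1.3 kcal/mol around the barrier at B3LYP-D3(BJ)/def2-SVP with the median added: so near the sum came to the barrier at B3LYP-D3(BJ)/def2-TZVP in eight of ten or more of these steps.

Tried on this step: 44.3 kcal/mol expected, 43.0 kcal/mol found at B3LYP-D3(BJ)/def2-TZVP: off by 1.3 kcal/mol, inside the allowance.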